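Reading `CC(=O)[C:3]#[N+:5][O-:9].C1COC([C:1]#[N:4])O1>>CC(=O)[c:3]1[n:5][o:9][c:1](C2OCCO2)[n:4]1`, two bonds have to be made, C3-N4 and O9-C1, and none has to be broken. As drawn, from left to right, this step is a 1,3-dipolar cycloaddition of a nitrile oxide to a nitrile.

In `CC(=O)[C:3]#[N+:5][O-:9]` the chain runs from the acetyl group through C3 to N5 and on to O9. C3 and N5 share a triple bond, N5 carries the formal positive charge and O9 the formal negative charge. In `[N:4]#[C:1]C1OCCO1` the cyano group, C1 triple-bonded to N4, stands on the ring carbon between the two oxygens of the five-membered dioxolane ring. The new bonds join the two ends of that chain to the two atoms of the cyano group: C3 goes to the nitrogen N4, and O9 goes to the carbon C1. In `CC(=O)[c:3]1[n:5][o:9][c:1](C2OCCO2)[n:4]1` these atoms stand in one ring of five, C3, N5, O9, C1 and N4, with the acetyl group on C3 and the dioxolane ring on C1. O9 is bonded to N5 alone in `CC(=O)[C:3]#[N+:5][O-:9]` and N4 to C1 alone in `[N:4]#[C:1]C1OCCO1`; in the drawn ring each of the two has two ring neighbours. C3-N5 and N4-C1, drawn triple on the left, are ring bonds on the right.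

The path can now be followed from the reactant end to the product end. For the numbers, the level is B3LYP-D3(BJ)/def2-SVP in the gas phase and the energies are given in electronic energy, unless something else is named; a barrier is counted from the complex of the two partners. Throughout, the bond orders are of Wiberg's kind, in the IAO basis. The pairs of atoms to watch are C3 with N4 and O9 with C1. At 1% of the stretch of the path in which the bonds change the electronic energy at B3LYP-D3(BJ)/def2-SVP in the gas phase is 10.3 kcal/mol above the complex of the two partners, with C3-N4 at 2.39 Å (bond order 0.07), O9-C1 at 2.52 Å (0.06).

Where does the transition state lie? The transition state comes at 32% of the stretch of the path in which the bonds change. Judged by how far the bond changes have come at the transition state, 22% on average (under 40% early, over 60% late), the transition state is early; the per cent of the stretch says where it lies on the way, which is another measure.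

How high is it? The calculation finds a 16.3 kcal/mol barrier in electronic energy above the complex of the two partners at B3LYP-D3(BJ)/def2-SVP in the gas phase. Beside it stands an 18.5 kcal/mol barrier in electronic energy above the complex of the two partners at ωB97M-V/def2-TZVP//B3LYP-D3(BJ)/def2-SVP in the gas phase.

Along the path the bonds change in one stage. The same two bonds, C3-N4 and O9-C1, are the ones to read again. At 96% of the stretch of the path in which the bonds change the electronic energy at B3LYP-D3(BJ)/def2-SVP in the gas phase is 34.0 kcal/mol below the complex of the two partners, with C3-N4 at 1.42 Å (bond order 1.17), O9-C1 at 1.47 Å (1.02). At 96% of that stretch the path is not yet at its end: the energy there lies 13.2 kcal/mol above the minimum at the product end of the path. The calculation gives a -47.2 kcal/mol reaction energy in electronic energy between the minima at the two ends of the path at B3LYP-D3(BJ)/def2-SVP in the gas phase.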